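We draw one member on the board and read the groups off it: `FC(F)(F)/[CH:6]=[CH:3]/[CH:2]=[CH2:1].Fc1ccc(C[CH:8]=[O:5])cc1>>Fc1ccc(C[C@H:8]2[C@@H:6](C(F)(F)F)[CH:3]=[CH:2][CH2:1][O:5]2)cc1`. The diene `[CH2:1]=[CH:2]/[CH:3]=[CH:6]/C(F)(F)F` meets the aldehyde `[O:5]=[CH:8]Cc1ccc(F)cc1`. C8 is the carbonyl carbon, and it carries a hydrogen and a methylene that leads on to the fluorinated benzene ring. O5 is the carbonyl oxygen. C1 is the methylene end of the diene, with two hydrogens on it. C6 is the opposite end of the diene, and the trifluoromethyl group sits directly on it.

Two bonds form, C6-C8 and C1-O5, and the reacting atoms make a ring of six atoms at the transition state. In the drawn product, C8-O5 drops to a single bond, C6-C3 and C2-C1 drop to single bonds, and C3-C2 rises to a double bond.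

Now the family. What varies is the group on C6 alone, and the aldehyde stays as it is. In `[CH2:6]=[CH:3][CH:2]=[CH2:1]` the varied place holds a hydrogen, and C6 is a plain methylene end. In `[CH2:1]=[CH:2]/[CH:3]=[CH:6]/C` a methyl group stands on C6, with carbon as the attached atom, as in the trifluoromethyl member. In `[CH2:1]=[CH:2]/[CH:3]=[CH:6]/Cl` the attached atom is chlorine. In `[CH2:1]=[CH:2]/[CH:3]=[CH:6]/[N+](=O)[O-]` it is the nitrogen of the nitro group. Each group therefore stands on an atom that takes up a new bond, C6-C8. We can sort the members by that attached atom: hydrogen, carbon for two of them, chlorine, nitrogen.

How high is the climb for each member, and which other quantity changes along with it? We leave both questions open for now.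

For all that comes, unless the sentence names something else, read every energy as electronic energy at ωB97M-V/def2-TZVP on geometries from B3LYP-D3(BJ)/def2-SVP in the gas phase and every barrier as measured from the separated molecules. We take the members in pairs. The barrier in electronic energy above the separated molecules at ωB97M-V/def2-TZVP//B3LYP-D3(BJ)/def2-SVP in the gas phase for the trifluoromethyl member, 22.8 kcal/mol, is lower than that for the hydrogen member, 24.4 kcal/mol. In the next pair, the barrier in electronic energy above the separated molecules at ωB97M-V/def2-TZVP//B3LYP-D3(BJ)/def2-SVP in the gas phase for the methyl member, 24.7 kcal/mol, is higher than that for the chloro member, 23.6 kcal/mol. That leaves the nitro group: the lowest barrier in electronic energy above the separated molecules at ωB97M-V/def2-TZVP//B3LYP-D3(BJ)/def2-SVP in the gas phase in the series is 20.7 kcal/mol, for the nitro member. We are working with a range of 4.0 kcal/mol between the lowest and the highest value of the barrier in electronic energy above the separated molecules at ωB97M-V/def2-TZVP//B3LYP-D3(BJ)/def2-SVP in the gas phase in the series.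

What does the saddle point look like? Charges are IAO charges and bond orders are Wiberg bond orders in the IAO basis, at B3LYP-D3(BJ)/def2-SVP. The transition state is central in all five members. Next we look at the new bond C6-C8. The hydrogen member has a C6-C8 distance of 2.02 Å at the transition state of the hydrogen member, and the methyl member has a C6-C8 distance of 2.05 Å at the transition state of the methyl member. The chloro member has a C6-C8 distance of 2.08 Å at the transition state of the chloro member, and the trifluoromethyl member has a C6-C8 distance of 2.08 Å at the transition state of the trifluoromethyl member. The nitro member has a C6-C8 distance of 2.11 Å at the transition state of the nitro member.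

How far have the two new bonds come? We take two members with different atoms on C6. C6-C8 has covered 49% of the way to its product bond order at the transition state of the hydrogen member, and C1-O5 has covered 35% of the way to its product bond order. C6-C8 has covered 43% of the way to its product bond order at the transition state of the nitro member, and C1-O5 has covered 42% of the way to its product bond order.

Now the charge on C6, the atom that bears the group. In rising order of the charge on C6 at the transition state: the hydrogen member, -0.29 e; the trifluoromethyl member, -0.22 e; the chloro member, -0.17 e; the methyl member, -0.13 e, and the nitro member, -0.13 e, about the same. Does the charge on C6 go along with the barrier here? Among the five members, in four of the six pairs that differ in both, the lower barrier in electronic energy above the separated molecules at ωB97M-V/def2-TZVP//B3LYP-D3(BJ)/def2-SVP in the gas phase goes with the less negative charge on C6 at the transition state, in the other two with the more negative: the two do not go one way together; in one further pair the barrier differs though that charge does not.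

Next come the reaction energies, from the separate molecules to the ring. The calculation gives a reaction energy of -26.4 kcal/mol in electronic energy between the separate, relaxed molecules of the two sides at ωB97M-V/def2-TZVP//B3LYP-D3(BJ)/def2-SVP in the gas phase for the trifluoromethyl member. Beside it stands a reaction energy of -28.5 kcal/mol in electronic energy between the separate, relaxed molecules of the two sides at ωB97M-V/def2-TZVP//B3LYP-D3(BJ)/def2-SVP in the gas phase for the hydrogen member. Then comes a reaction energy of -29.2 kcal/mol in electronic energy between the separate, relaxed molecules of the two sides at ωB97M-V/def2-TZVP//B3LYP-D3(BJ)/def2-SVP in the gas phase for the chloro member. Next stands a reaction energy of -26.6 kcal/mol in electronic energy between the separate, relaxed molecules of the two sides at ωB97M-V/def2-TZVP//B3LYP-D3(BJ)/def2-SVP in the gas phase for the methyl member. We close the list with a reaction energy of -27.5 kcal/mol in electronic energy between the separate, relaxed molecules of the two sides at ωB97M-V/def2-TZVP//B3LYP-D3(BJ)/def2-SVP in the gas phase for the nitro member. Does the reaction energy go along with the barrier here? Among the five members, in two of the four pairs that differ in both, the lower barrier in electronic energy above the separated molecules at ωB97M-V/def2-TZVP//B3LYP-D3(BJ)/def2-SVP in the gas phase goes with the lower reaction energy between the separate, relaxed molecules of the two sides, in the other two with the higher: the two do not go one way together; in three further pairs the barrier differs though the reaction energy does not.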